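How high is the barrier of this step at each of four levels of theory, and what shift separates each level from the level at which the structures were optimised?

As drawn in `O=C1CC/[N+:3](=[CH:2]\C2CC2)[N-:4]1.C[CH:9]=[O:6]>>C[C@@H:9]1[C@@H:2](C2CC2)[N:3]2CCC(=O)[N:4]2[O:6]1`, C2 carries a cyclopropyl group and one hydrogen and is double-bonded to N3. N3 bears the positive charge and N4, its neighbour, the negative charge. The ring of the dipole has five atoms: two nitrogens, two methylene groups and a carbonyl carbon, and that carbonyl carbon is the ring atom bonded to N4. In the partner, C9 carries a methyl group and one hydrogen and is double-bonded to O6. Two bonds form, C2-C9 and N4-O6. C2-N3 drops to a single bond, and C9-O6 drops to a single bond.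

As drawn, from left to right, this step is a 1,3-dipolar cycloaddition of an azomethine imine to a carbonyl group. This way round is one of two ways in which these two partners could add; calculation alone does not settle which way such partners take in an experiment.

The saddle point has the exo shape. It and the minima on both sides were optimised at B3LYP-D3(BJ)/def2-SVP, and every other level below is a single point on those structures. What barrier and what reaction energy belong to the level of the optimisation? Here energies are given in electronic energy at B3LYP-D3(BJ)/def2-SVP in the gas phase and a barrier is counted from the separated molecules, unless something else is named. The step has a barrier of 17.4 kcal/mol at B3LYP-D3(BJ)/def2-SVP in the gas phase, in electronic energy, above the separated molecules. Between its two sides the calculation gives a reaction energy of 12.0 kcal/mol at B3LYP-D3(BJ)/def2-SVP in the gas phase, in electronic energy, between the separate, relaxed molecules of the two sides.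

What does B3LYP/6-31G(d) give on those structures? This single point yields a barrier of 24.3 kcal/mol at B3LYP/6-31G(d)//B3LYP-D3(BJ)/def2-SVP in the gas phase, in electronic energy, above the separated molecules. For the two sides it yields a reaction energy of 20.8 kcal/mol at B3LYP/6-31G(d)//B3LYP-D3(BJ)/def2-SVP in the gas phase, in electronic energy, between the separate, relaxed molecules of the two sides. In terms of the shift, going from B3LYP-D3(BJ)/def2-SVP to B3LYP/6-31G(d)//B3LYP-D3(BJ)/def2-SVP, in electronic energy in the gas phase, raises the barrier, counted from the separated molecules, by 6.9 kcal/mol.

The next question concerns PBE0-D3(BJ)/def2-SVP. The step there has a barrier of 14.8 kcal/mol at PBE0-D3(BJ)/def2-SVP//B3LYP-D3(BJ)/def2-SVP in the gas phase, in electronic energy, above the separated molecules. Its two sides are separated by a reaction energy of 4.7 kcal/mol at PBE0-D3(BJ)/def2-SVP//B3LYP-D3(BJ)/def2-SVP in the gas phase, in electronic energy, between the separate, relaxed molecules of the two sides. The shift is plain: going from B3LYP-D3(BJ)/def2-SVP to PBE0-D3(BJ)/def2-SVP//B3LYP-D3(BJ)/def2-SVP, in electronic energy in the gas phase, lowers the barrier, counted from the separated molecules, by 2.6 kcal/mol.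

One more single point on the structures of the optimisation remains. The calculation there arrives at a barrier of 19.0 kcal/mol at PBE0-D3(BJ)/def2-TZVP//B3LYP-D3(BJ)/def2-SVP in the gas phase, in electronic energy, above the separated molecules. The two sides stand apart by a reaction energy of 10.9 kcal/mol at PBE0-D3(BJ)/def2-TZVP//B3LYP-D3(BJ)/def2-SVP in the gas phase, in electronic energy, between the separate, relaxed molecules of the two sides. For this level, going from B3LYP-D3(BJ)/def2-SVP to PBE0-D3(BJ)/def2-TZVP//B3LYP-D3(BJ)/def2-SVP, in electronic energy in the gas phase, raises the barrier, counted from the separated molecules, by 1.6 kcal/mol.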